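Study notes on one selenium step, as drawn: `C[Se@@:4](=[O:5])[CH2:2]/[CH:8]=[CH:3]/c1cccc(Cl)c1>>C[Se:4][O:5][C@H:3](c1cccc(Cl)c1)[CH:8]=[CH2:2]`. The left-hand molecule is an allylic selenoxide: Se4 carries a methyl group, O5 through a drawn double bond, and the methylene carbon C2. C2 is joined to C8, C8 is drawn double to C3, and C3 carries a hydrogen and a phenyl ring with chlorine meta to the point of attachment. Se4 is drawn as a stereocentre. The step drawn here, read from left to right, is a [2,3]-sigmatropic rearrangement of an allylic sulfoxide or selenoxide (the Mislow-Evans type). The right-hand molecule is a single neutral species too, with oxygen between selenium and carbon. C3-O5 is the new bond, and C2-Se4 is lost. C8-C2 rises to a double bond, which leaves C2 as a terminal methylene end. C3-C8 drops to a single bond, and Se4-O5 drops to a single bond. Se4 now has two partners, the methyl group and O5. C3 has four: hydrogen, O5, the chlorophenyl ring and C8, and it is the carbon drawn as a stereocentre on this side. The energies are electronic, in the gas phase; a reaction energy is the difference between the reactant and the product, each at its lowest located minimum; both levels are run on one set of geometries, from B3LYP-D3(BJ)/def2-SVP. For this step the calculation gives a reaction energy of -13.6 kcal/mol at B3LYP-D3(BJ)/def2-SVP and of -6.9 kcal/mol at B3LYP-D3(BJ)/def2-TZVP; that is a shift of +6.7 kcal/mol. Among the 139 steps counted for this class, the shift has its median at +11.6 kcal/mol; +6.5 kcal/mol to +13.0 kcal/mol holds eight of ten; this step is among those counted and lies inside that span. For a further step of this class, the estimate of the reaction energy at B3LYP-D3(BJ)/def2-TZVP is the value at B3LYP-D3(BJ)/def2-SVP plus 11.6 kcal/mol; 5.1 kcal/mol is the margin, as far as that span reaches from the median; what the margin covers is the shift's spread among the counted steps, not the error of either level. On this step: -13.6 kcal/mol plus 11.6 kcal/mol gives -2.0 kcal/mol; at B3LYP-D3(BJ)/def2-TZVP the calculation gives -6.9 kcal/mol; the two values lie 4.9 kcal/mol apart, inside the margin.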